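Here is the step you asked about: `[Pd+:4]([c:5]1c2S(=O)(=O)NCN(c2ccc1)C1CC1)(<-[P:3](C(C)(C)C)(c1ccccc1-c1ccccc1)C(C)(C)C)<-[OH:1][B-:2]1(OCCO1)[c:6]1ccc(cc1)F>>[Pd:4](<-[OH:1][B:2]1OCCO1)([c:5]1c2S(NCN(c2ccc1)C1CC1)(=O)=O)([c:6]1ccc(F)cc1)<-[P:3](c1c(cccc1)-c1ccccc1)(C(C)(C)C)C(C)(C)C`. You asked what it costs the fluorophenyl ring to reach the metal; start at the fluorine. Cross the benzene ring to C6, which is bonded to B2. B2 carries the negative charge and holds the glycol ring and O1, a hydroxyl oxygen bonded to Pd4. C6 already touches Pd4 at the start, though the drawing shows no bond between the two. Pd4 carries the positive charge and also holds C5, on the fused sulfonamide ring system, and P3. The phosphine is biphenylyl di-tert-butylphosphine, bound through P3. What happens here is an aryl transfer from boron to palladium (a transmetalation). Pd4-C6 forms and C6-B2 breaks. Both geometries and energies come from the neural network potential OrbMol v2.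

A forecaster pictured palladium as a cationic square plane missing one corner, with the phosphine across from C6. The forecaster reasoned that anionic boron held C6 on a long, electron-rich bond polarised towards the metal, with little reorganisation needed. C6 was pictured sliding from B2 to Pd4 while B2 flattened to a neutral trigonal centre and O1 stayed on as a weak donor with a longer bond. The barrier seemed moderate to the forecaster, with charges collapsing and contact in place, yet C6 had to enter opposite a strongly donating phosphine beside tert-butyl groups. The forecaster judged the step clearly downhill, as a true palladium-aryl bond replaced a weak contact, with some gain lost to aryl opposite phosphine. At the transition state the forecaster placed the forming bond still longer than its final value and the breaking bond well stretched.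

This is one step of the cycle, from a complex treated as already formed. Your answer needs a reference point. Barriers start from the starting form, in gas-phase electronic energy. The ring reaches the metal over a saddle point 7.6 kcal/mol above the start. The barrier is that of one starting conformer. The forecast of 11.0 kcal/mol for the barrier lay 3.4 kcal/mol too high. The end lies 7.7 kcal/mol below the start. The guess of -13.0 kcal/mol for the end minus the start was 5.3 kcal/mol too low. The profile also holds a return barrier of 15.3 kcal/mol.

Now follow the atoms that move. At the transition state the four atoms on Pd4 pair off, C6 across from P3 and O1 across from C5. In the form it leaves Pd4-C6 is 2.42 Å, at the saddle point 2.17 Å, in the form it reaches 2.03 Å. On the forming bond at the saddle point the forecaster offered 2.22 Å, which is 0.05 Å too long. In the form it leaves C6-B2 is 1.65 Å, at the saddle point 2.01 Å. For the breaking bond at the transition state the guess came to 1.90 Å, 0.11 Å too short. Then the rest of the ring and the phosphine. Pd4-O1 goes from 2.12 Å in the form it leaves to 2.16 Å at the saddle point. In the form it leaves Pd4-P3 is 2.35 Å, at the saddle point 2.42 Å, in the form it reaches 2.53 Å. B2-O1 runs from 1.55 Å in the form it leaves to 1.46 Å in the transition state and to 1.38 Å in the form it reaches. The sum of the three oxygen-boron-oxygen angles at B2 moves from 324° through 341° in the transition structure to 360°. The angle C6-Pd4-O1 is 69° in the form it leaves, 79° in the transition state and 85° in the form it reaches. The potential approximates ωB97M-V/def2-TZVPD.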